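`c1ccc([C:3]#[N+:6][S-:5])cc1.COC(=O)[CH:4]=[CH2:9]`

Let us put both structures on the board and begin where the forecaster began. The forecaster pictured a fragile dipole of high energy, with C3 and S5 as its two ends. The forecaster reasoned that such a dipole should have a small gap to the activated alkene, and that the barrier above the separated molecules should be low.

Before we follow that thought further, let us read the drawings slowly. C3 carries the phenyl ring and is triply bonded to N6, and N6 bears the formal positive charge. S5 is bonded to N6 and bears the formal negative charge. In the other molecule C4 carries the ester group, and C9 is the methylene end of the double bond. Two bonds must form, C3-C9 and S5-C4. C3-N6 drops to a double bond, and C9-C4 drops to a single bond. The product as drawn holds a five-membered ring, with the phenyl ring on one of its carbons and the ester group on another.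

Now back to the two contacts that the drawing asks about. The forecaster expected C3-C9 to be well advanced at the transition state. The forecaster reasoned that S5-C4 should stay long, since a large atom like sulfur should form long bonds anyway. The forecaster concluded that long forming bonds should mean an early transition state. That is everything we carry over to the calculation.

The step drawn here, read from left to right, is a 1,3-dipolar cycloaddition of a nitrile sulfide to an alkene. Partner A is `[S-:5][N+:6]#[C:3]c1ccccc1`, which bears C3, S5 and N6, and partner B is `[CH2:9]=[CH:4]C(=O)OC`, which bears C4 and C9. The path runs in one stage. In the transition state we look at, the ester carbonyl group is s-cis to the reacting C9-C4 double bond.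

We take the geometry of that saddle point one contact at a time. For the carbon-carbon contact, the optimised structure has C3-C9 at 2.24 Å at the transition state. The forecast of 2.20 Å for C3-C9 was 0.04 Å too short, which counts as a hit. Turning to the contact at sulfur, we find S5-C4 at 2.79 Å. The forecast of 2.62 Å for S5-C4 was 0.17 Å too short. To have a scale in front of us, we write the finished ring beside these: the calculation has C3-C9 at 1.52 Å at the product end of the path and S5-C4 at 1.88 Å.

Next we want a measure of the bonding itself. Charges are IAO charges and bond orders are Wiberg bond orders in the IAO basis, at B3LYP-D3(BJ)/def2-SVP. The two new bonds stand at a bond order of 0.28 for C3-C9 at the transition state and a bond order of 0.20 for S5-C4. The two bonds already present on the left of the board stand at a bond order of 2.12 for C3-N6 and a bond order of 1.63 for C9-C4. Set on the scale of the whole step, C3-C9 stands at 28% of its change in bond order, and S5-C4 stands at 22% of its change in bond order. The two forming bonds have made 25% of their change in bond order on average. The blind forecast that the transition state would be early holds: this is an early transition state.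

Now the charges, atom by atom, each beside its value in the reactant. At the sulfur end we read -0.11 e on S5 at the reactant end of the path and 0.07 e on S5 at the transition state. At the ester-bearing carbon we read -0.18 e on C4 at the reactant end of the path and -0.18 e on C4 at the transition state. On the phenyl-bearing carbon the calculation has 0.13 e on C3 at the reactant end of the path and 0.12 e on C3 at the transition state. At the methylene end we write down -0.23 e on C9 at the reactant end of the path and -0.28 e on C9 at the transition state. Molecule by molecule, partner A has given up 0.09 e of charge at the transition state, and partner B has taken up 0.09 e of charge at the transition state.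

We come to the energies now. What follows is electronic energy at M06-2X/def2-TZVP on geometries from B3LYP-D3(BJ)/def2-SVP in the gas phase wherever nothing else is named, with each barrier counted from the separated molecules. The frontier orbitals go on the board next. One side carries the HOMO of partner A at -5.7 eV at B3LYP-D3(BJ)/def2-SVP and the LUMO of partner A at -1.9 eV at B3LYP-D3(BJ)/def2-SVP. The other side carries the HOMO of partner B at -7.6 eV at B3LYP-D3(BJ)/def2-SVP and the LUMO of partner B at -1.4 eV at B3LYP-D3(BJ)/def2-SVP. The gap from the HOMO of partner A to the LUMO of partner B at B3LYP-D3(BJ)/def2-SVP, 4.3 eV, is smaller than the gap from the HOMO of partner B to the LUMO of partner A at B3LYP-D3(BJ)/def2-SVP, 5.7 eV.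

What does it cost to bring each molecule into its shape at the saddle point? The electronic distortion energy of partner A at B3LYP-D3(BJ)/def2-SVP in the gas phase, 12.5 kcal/mol, is larger than that of partner B, 3.3 kcal/mol. Once the two distorted molecules meet, we have an electronic interaction energy of -15.0 kcal/mol between the two distorted partners at the transition state at B3LYP-D3(BJ)/def2-SVP in the gas phase. For the whole step, from the two molecules on the left to the ring on the right, the calculation has a reaction energy of -45.4 kcal/mol in electronic energy between the separate, relaxed molecules of the two sides at M06-2X/def2-TZVP//B3LYP-D3(BJ)/def2-SVP in the gas phase.

That leaves the height of the saddle point itself, the question we opened with. Keeping the structures of the saddle point and of the minima on both sides as B3LYP-D3(BJ)/def2-SVP gave them, the barrier in electronic energy above the separated molecules in the gas phase is 10.3 kcal/mol at B3LYP/6-31G(d), 3.4 kcal/mol at B3LYP-D3(BJ)/def2-TZVP, 7.1 kcal/mol at ωB97X-D/6-311+G(d,p) and 6.8 kcal/mol at M06-2X/def2-TZVP. The blind forecast of 11.0 kcal/mol for the barrier in electronic energy above the separated molecules at M06-2X/def2-TZVP//B3LYP-D3(BJ)/def2-SVP in the gas phase was 4.2 kcal/mol too high.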